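Let us put the two structures side by side and read them slowly. The reactant is `CC(C)c1cc(N)n[nH]1`, with labels `CC(C)[c:6]1[cH:2][c:9](N)[n:7][nH:5]1`. It is a five-membered ring of three carbons and two neighbouring nitrogens. C6 bears the isopropyl group and is bonded in the ring to C2 and to N5. N5 carries a hydrogen and is bonded to N7. N7 is bonded to C9, which bears the amino group, and C9 is bonded to C2, the one ring carbon with a hydrogen.

Now the product, `CC(C)C12C=C(N)N1N2`, with labels `CC(C)[C:6]12[N:7]([C:9](N)=[CH:2]1)[NH:5]2`. The same five atoms are still joined as they were, and there is one connection across the ring in addition: C6-N7 forms. C6, N7 and N5 then make a ring of three atoms, and C6, C2, C9 and N7 make a ring of four, so the product is bicyclic, with C6-N7 as the shared bond. C6 now has four single bonds: to the isopropyl group, to C2, to N5 and to N7. The one double bond drawn in the product lies between C9 and C2. The hydrogen stays on N5 and the amino group stays on C9.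

So one new bond is drawn, and at the transition state the three atoms C6, N7 and N5 form a ring of three. That leaves us with questions. How high is the climb? Where along the bond changes does the transition state lie? How long is C6-N7 near the start of those changes, and how long near their end? Does the path run in one stage or in several?

We need two conventions on the board. For the bonds, by bond order is meant the Wiberg bond order in the IAO basis. For the energies, energies are given in electronic energy at B3LYP-D3(BJ)/def2-SVP in the gas phase, unless something else is named, and a barrier is counted from the minimum at the reactant end of the path.

Let us start near the reactant end and look at the distance between C6 and N7, the two atoms that are joined through N5 in the reactant. The calculation gives that at 7% of the stretch of the path in which the bonds change the electronic energy at B3LYP-D3(BJ)/def2-SVP in the gas phase is 95.9 kcal/mol above the minimum at the reactant end of the path, with C6-N7 at 1.96 Å (bond order 0.25).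

Next we look for the top. According to the calculation, the transition state lies at 26% of the stretch of the path in which the bonds change. For the climb itself the calculation gives a barrier of 98.5 kcal/mol in electronic energy above the minimum at the reactant end of the path at B3LYP-D3(BJ)/def2-SVP in the gas phase. On the same geometries it gives a barrier of 93.9 kcal/mol in electronic energy above the minimum at the reactant end of the path at ωB97M-V/def2-TZVP//B3LYP-D3(BJ)/def2-SVP in the gas phase.

How is that position to be judged? In the calculation, judged by how far the bond changes have come, the transition state is central. As for the new bond alone, C6-N7 reaches half of its change at 32% of the stretch of the path in which the bonds change. On the question of stages, the path has a single stage.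

What remains is the product end. There we look again at C6-N7, now the bond shared by the two small rings, and at the energy that goes with it. The calculation gives that at 97% of the stretch of the path in which the bonds change the electronic energy at B3LYP-D3(BJ)/def2-SVP in the gas phase is 85.0 kcal/mol above the minimum at the reactant end of the path, with C6-N7 at 1.55 Å (bond order 0.87).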